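`CC(=O)/[CH:7]=[N+:4](/C)[O-:5].C1[CH:2]=[CH:1]1`

Let us walk through this one together, and start with the ring of atoms in which the bonds change. It has five members: C7, N4 and O5 from one partner, C1 and C2 from the other. You can trace it in the labelled reaction, `CC(=O)/[CH:7]=[N+:4](/C)[O-:5].C1[CH:2]=[CH:1]1>>CC(=O)[C@@H:7]1[N:4](C)[O:5][C@@H:1]2C[C@H:2]12`.

Look at the two molecules. The partner `CC(=O)/[CH:7]=[N+:4](/C)[O-:5]` carries a chain of three reacting atoms. C7 is doubly bonded to N4, N4 holds a formal positive charge and a methyl group, and O5 holds the formal negative charge. An acetyl group hangs on C7. The other partner, `C1[CH:2]=[CH:1]1`, is a ring of three carbons with a double bond between C1 and C2.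

What has to happen? Two bonds form. C7-C2 is a new bond between carbons, and O5-C1 is a new bond from oxygen to carbon. C7-N4 drops to a single bond, and C2-C1 drops to a single bond as well. The product `CC(=O)[C@@H:7]1[N:4](C)[O:5][C@@H:1]2C[C@H:2]12` is then a ring of five atoms sharing an edge with the ring of three. The calculated path is the exo one, with the acetyl carbonyl group s-trans to the reacting C7-N4 double bond.

That leaves you with questions. Where along the path does the transition state lie? How high is it? Does the path have a resting place between the two bond closures? And how do the two new bonds compare at the top?

You need two conventions in hand. On energies, barriers are counted from the complex of the two partners; unless something else is named they are given in electronic energy, in the gas phase, at B3LYP-D3(BJ)/def2-SVP. On bonding, the bond orders are of Wiberg's kind, in the IAO basis.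

Now set out from the reactant end and watch the two gaps, carbon to carbon and oxygen to carbon. In the calculation, at 24% of the stretch of the path in which the bonds change the electronic energy at B3LYP-D3(BJ)/def2-SVP in the gas phase is 9.1 kcal/mol above the complex of the two partners, with C7-C2 at 2.49 Å (bond order 0.14), O5-C1 at 2.33 Å (0.15).

Where is the top? Keep your eye on the same two distances. On the computed path, the transition state lies at 38% of the stretch of the path in which the bonds change. By that measure, judged by how far the bond changes have come, the transition state is early. The height there comes out as a barrier of 10.6 kcal/mol in electronic energy above the complex of the two partners at B3LYP-D3(BJ)/def2-SVP in the gas phase. A single-point energy on the same geometry gives a barrier of 13.3 kcal/mol in electronic energy above the complex of the two partners at ωB97M-V/def2-TZVP//B3LYP-D3(BJ)/def2-SVP in the gas phase.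

Which of the two new bonds has come further at that point? The computed bond orders say that C7-C2 and O5-C1 are about equally far along at the transition state.

Is there a resting place on the way? As for the profile, the path runs in one stage.

Past the top, you can ask when each new bond gets to the midpoint of its change. For the carbon pair, C7-C2 reaches half of its change at 54% of the stretch of the path in which the bonds change. For the oxygen end, O5-C1 reaches half of its change at 56% of that stretch.

Finally, move on toward the product side and look once again at both contacts and at the energy: at 76% of the stretch of the path in which the bonds change the electronic energy at B3LYP-D3(BJ)/def2-SVP in the gas phase is 10.4 kcal/mol below the complex of the two partners, with C7-C2 at 1.84 Å (bond order 0.77), O5-C1 at 1.80 Å (0.71).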